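For `C[CH:6]1C[C:4]1(C)[N:2]=[C:1]=O>>C[CH:6]1C[C:4]2(C)[C:1](=O)[N:2]12`, with C4-C1 and C6-N2 to be made and C4-C6 to be broken, how far apart does this step's barrier lie between two kinds of calculation, and what do I allow for on a next step of its class?

In this step, as in every member of its class, a carbon-carbon bond forms, a carbon-nitrogen bond forms, a carbon-carbon bond breaks and a carbon-nitrogen double bond becomes a single bond; the members are steps that start from one molecule, all from a public data set and recomputed here. The sorting looks at the changing bonds and at which of them share an atom, at nothing beyond in the molecule; the members hold up to 10 non-hydrogen atoms.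

Start with the reactant, a cyclopropane whose three-membered carbon ring consists of C4, C6 and one methylene carbon. C4 bears a methyl group and an isocyanate group, attached through N2. C1 is the carbon of that group, double-bonded to N2 and to oxygen. C6 bears a methyl group and one hydrogen. C4-C6 is the ring bond between these two substituted carbons, and it breaks. C4-C1 forms, joining C4 to the carbon of its own isocyanate group. C6-N2 forms as well, and N2-C1 drops to a single bond. At the saddle point the reacting atoms C1, N2, C4 and C6 form a ring of four atoms. The product is bicyclic, with two new rings sharing the C4-N2 bond: a three-membered ring of C4, C1 and N2, and a four-membered ring of C4, the methylene carbon, C6 and N2. C1 is now a carbonyl carbon bonded to C4 and N2, N2 bears three carbons, and C6 bears N2 in place of C4.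

Barriers from the minimum at the reactant end of the path, in electronic energy, in the gas phase, on geometries optimised at B3LYP-D3(BJ)/def2-SVP. -1.2 kcal/mol: by so much this step's barrier moves from B3LYP/def2-SVP, 82.7 kcal/mol, to B3LYP-D3(BJ)/def2-SVP, 81.5 kcal/mol. The class's own record, 101 steps computed alike: a median move of -0.6 kcal/mol, eight of ten from -1.7 kcal/mol to 0.0 kcal/mol: this step lies inside that span. A median move of -0.6 kcal/mol is less than the scatter around it: the allowance counts for more than the median; take the barrier at B3LYP/def2-SVP of a next step computed alike and add the median of its class; the barrier at B3LYP-D3(BJ)/def2-SVP should lie within 1.1 kcal/mol of that: eight of ten or more of the counted steps lay inside. If nothing is added, this step's barrier at B3LYP/def2-SVP is 1.2 kcal/mol off the one at B3LYP-D3(BJ)/def2-SVP; with the median added the sum reads 82.1 kcal/mol and misses by 0.6 kcal/mol: within the allowance. This step belongs to the 101 steps counted.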